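The labelled drawing `CC(=O)OC[C:6]1=[C:2](C)[CH2:8][S:3](=O)(=O)[CH2:7]1>>CC(=O)OC[C:6]([C:2](C)=[CH2:8])=[CH2:7].O=[S:3]=O` places an acetoxymethyl group on C6, joined through its methylene carbon, and a methyl group on C2, and these two carbons are the alkene carbons of the reactant. The step drawn here, read from left to right, is a cheletropic loss of sulfur dioxide from a 3-sulfolene to a diene. The reactant is a cyclic sulfone, a five-membered ring of one sulfur atom and four carbon atoms. S3 carries two oxygen atoms and is bonded to the methylene carbons C7 and C8. C7 is attached to C6, C8 is attached to C2, and C2-C6 is the double bond of the ring. The product side holds two separate molecules: an open-chain diene and sulfur dioxide, which consists of S3 and its two oxygen atoms. C8-S3 and C7-S3 break, and S3 leaves the carbon skeleton. C8-C2 rises to a double bond, C6-C7 rises to a double bond, and C2-C6 drops to a single bond. The four-carbon chain of the diene runs C7, C6, C2, C8, with methylene ends at C7 and C8. The acetoxymethyl and methyl groups stand on its two inner carbons. Both levels are run on one set of geometries, from B3LYP-D3(BJ)/def2-SVP; the energies are electronic, in the gas phase; by reaction energy is meant the difference between the separate, relaxed molecules of the two sides. This step's reaction energy reads 11.6 kcal/mol at B3LYP-D3(BJ)/def2-SVP and 19.4 kcal/mol at ωB97M-V/def2-TZVP: a shift of +7.8 kcal/mol. In this class, with 493 steps counted, shifts run from +7.6 kcal/mol to +10.1 kcal/mol in eight cases of ten, with a median of +8.8 kcal/mol; among those counted, this step lies inside that span. On a further step of the class, add 8.8 kcal/mol to the value at B3LYP-D3(BJ)/def2-SVP, and the result estimates its reaction energy at ωB97M-V/def2-TZVP, give or take 1.3 kcal/mol, that span's farthest reach from its median; the margin is on the shift between the two levels alone, not on how accurate either level is. Applied to this step, the rule turns 11.6 kcal/mol into 20.4 kcal/mol (plus 8.8 kcal/mol); the calculation at ωB97M-V/def2-TZVP has 19.4 kcal/mol; the difference, 1.0 kcal/mol, is inside the margin.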